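Two bonds have to be made in `[CH:7]#[N+:5][CH2-:3].FC(F)[C:8]1=[CH:2]CCC1>>FC(F)[C@:8]12CCC[C@H:2]1[CH2:3][N:5]=[CH:7]2`: C7-C8 and C3-C2. No bond is cut outright. The step drawn here, read from left to right, is a 1,3-dipolar cycloaddition of a nitrile ylide to an alkene.

Look at the partners in turn. In the ylide, C7 is the triple-bonded end and carries one hydrogen, C3 is the methylene end with the formal minus charge, and the positively charged N5 stands between them. On the ring partner, C8 carries the difluoromethyl group, C2 carries one hydrogen, and these two carbons share the ring double bond. C8-C2 drops to a single bond. The carbon-nitrogen triple bond of the ylide ends as a double bond in the product, and the formal charges are gone. The product is two five-membered rings sharing one bond.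

Anyone planning to make this skeleton will ask two plain things. How high is the climb to join these two molecules? And how much does that number depend on the level used?

The saddle point and the minima on both sides were optimised at B3LYP-D3(BJ)/def2-SVP. Every other level here is a single point on those structures. Unless something else is named, barriers are counted from the separated molecules and given in electronic energy, in the gas phase, at B3LYP-D3(BJ)/def2-SVP. On that footing the calculation has a barrier of 3.4 kcal/mol at B3LYP-D3(BJ)/def2-SVP in the gas phase, in electronic energy, above the separated molecules. The step as a whole comes with a -72.2 kcal/mol reaction energy at B3LYP-D3(BJ)/def2-SVP in the gas phase, in electronic energy, between the separate, relaxed molecules of the two sides.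

What happens to these numbers when the dispersion term is taken away and everything else is kept? Taking it off leaves a barrier of 11.1 kcal/mol at B3LYP/def2-SVP//B3LYP-D3(BJ)/def2-SVP in the gas phase, in electronic energy, above the separated molecules. Beside that barrier stands a -64.1 kcal/mol reaction energy at B3LYP/def2-SVP//B3LYP-D3(BJ)/def2-SVP in the gas phase, in electronic energy, between the separate, relaxed molecules of the two sides. At B3LYP-D3(BJ)/def2-SVP, in electronic energy, the D3(BJ) dispersion term lowers the barrier, counted from the separated molecules, by 7.7 kcal/mol.

Staying without the dispersion term, what does another basis set do, in B3LYP/6-31G(d)? This single point has a barrier of 9.9 kcal/mol at B3LYP/6-31G(d)//B3LYP-D3(BJ)/def2-SVP in the gas phase, in electronic energy, above the separated molecules. For the whole step it has a -67.5 kcal/mol reaction energy at B3LYP/6-31G(d)//B3LYP-D3(BJ)/def2-SVP in the gas phase, in electronic energy, between the separate, relaxed molecules of the two sides. Going from B3LYP-D3(BJ)/def2-SVP to B3LYP/6-31G(d)//B3LYP-D3(BJ)/def2-SVP, in electronic energy in the gas phase, raises the barrier, counted from the separated molecules, by 6.5 kcal/mol.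

Now the dispersion term comes back, with a new basis set, in B3LYP-D3(BJ)/def2-TZVP. Here the calculation arrives at a barrier of 6.2 kcal/mol at B3LYP-D3(BJ)/def2-TZVP//B3LYP-D3(BJ)/def2-SVP in the gas phase, in electronic energy, above the separated molecules. The whole step carries a -66.1 kcal/mol reaction energy at B3LYP-D3(BJ)/def2-TZVP//B3LYP-D3(BJ)/def2-SVP in the gas phase, in electronic energy, between the separate, relaxed molecules of the two sides. Going from B3LYP-D3(BJ)/def2-SVP to B3LYP-D3(BJ)/def2-TZVP//B3LYP-D3(BJ)/def2-SVP, in electronic energy in the gas phase, raises the barrier, counted from the separated molecules, by 2.8 kcal/mol.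

One level remains, PBE0-D3(BJ)/def2-TZVP. Its single point has a barrier of 4.9 kcal/mol at PBE0-D3(BJ)/def2-TZVP//B3LYP-D3(BJ)/def2-SVP in the gas phase, in electronic energy, above the separated molecules. For the whole step there is a -77.4 kcal/mol reaction energy at PBE0-D3(BJ)/def2-TZVP//B3LYP-D3(BJ)/def2-SVP in the gas phase, in electronic energy, between the separate, relaxed molecules of the two sides. Going from B3LYP-D3(BJ)/def2-SVP to PBE0-D3(BJ)/def2-TZVP//B3LYP-D3(BJ)/def2-SVP, in electronic energy in the gas phase, raises the barrier, counted from the separated molecules, by 1.5 kcal/mol.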